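Read the drawing before anything else: `CC(=O)OC[C:6](=[C:5]=[O:1])[C:9](C)=[O:7].C[CH:3]=[O:2]>>CC(=O)OC[C:6]1=[C:9](C)[O:7][C@@H:3](C)[O:2][C:5]1=[O:1]`. On the left, C5 is the ketene carbon, double-bonded to both O1 and C6. C6 bears two groups: an acetoxymethyl group and an acetyl group, whose carbonyl carbon C9 holds a methyl group and the ketone oxygen O7. The partner is acetaldehyde, with a methyl group and a hydrogen on C3 and the carbonyl oxygen O2.

The step drawn here, read from left to right, is a [4+2] cycloaddition of an alpha-oxoketene with a carbonyl compound to a 1,3-dioxin-4-one.

What has to change in the bonds? O7-C3 forms, and C5-O2 forms. C3-O2 drops to a single bond. O7-C9 drops to a single bond, C6-C5 drops to a single bond, and C9-C6 rises to a double bond. The product carries a ring of six members with two ring oxygens, and the acetoxymethyl group stands in it unchanged.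

What could the structures alone say about the height of the barrier? The forecaster reasoned that the four-atom chain from O7 to C5 would come ready arranged for ring closure. The forecaster judged the cost of reaching that arrangement to be small, and a low barrier should result from that. And how much energy should the step release? The forecaster argued that the step would trade a cumulated ketene and a carbon-oxygen pi bond for two sigma bonds and an ester carbonyl. It concluded that the driving force should be large.

Answering either question takes a number, and a number takes a convention. What follows is electronic energy at ωB97M-V/def2-TZVP on geometries from B3LYP-D3(BJ)/def2-SVP in the gas phase wherever nothing else is named, with each barrier counted from the separated molecules.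

How high, then, is the saddle point? The calculation arrives at a barrier in electronic energy above the separated molecules at ωB97M-V/def2-TZVP//B3LYP-D3(BJ)/def2-SVP in the gas phase that comes to 7.1 kcal/mol. The blind forecast of 11.0 kcal/mol for the barrier in electronic energy above the separated molecules at ωB97M-V/def2-TZVP//B3LYP-D3(BJ)/def2-SVP in the gas phase was 3.9 kcal/mol too high.

A sceptic asks next what happens to that figure on the same geometries with other methods. The barrier in electronic energy above the separated molecules in the gas phase, always with the saddle point and the minima on both sides as optimised at B3LYP-D3(BJ)/def2-SVP, comes to 2.6 kcal/mol at B3LYP-D3(BJ)/def2-SVP, 7.3 kcal/mol at B3LYP-D3(BJ)/def2-TZVP, 4.8 kcal/mol at M06-2X/6-31G(d), 9.3 kcal/mol at ωB97X-D/def2-TZVP and 7.1 kcal/mol at ωB97M-V/def2-TZVP.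

Which way does each method move the figure, against the level that made the geometries? Going from B3LYP-D3(BJ)/def2-SVP to B3LYP-D3(BJ)/def2-TZVP//B3LYP-D3(BJ)/def2-SVP, in electronic energy in the gas phase, raises the barrier, counted from the separated molecules, by 4.7 kcal/mol. Going from B3LYP-D3(BJ)/def2-SVP to M06-2X/6-31G(d)//B3LYP-D3(BJ)/def2-SVP, in electronic energy in the gas phase, raises the barrier, counted from the separated molecules, by 2.2 kcal/mol. For the third comparison, going from B3LYP-D3(BJ)/def2-SVP to ωB97X-D/def2-TZVP//B3LYP-D3(BJ)/def2-SVP, in electronic energy in the gas phase, raises the barrier, counted from the separated molecules, by 6.7 kcal/mol.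

The remaining thing to ask is where the step leads.

The path has a reaction energy in electronic energy between the minima at the two ends of the path at B3LYP-D3(BJ)/def2-SVP in the gas phase that comes to -25.4 kcal/mol. It also has a reaction energy in electronic energy between the minima at the two ends of the path at ωB97M-V/def2-TZVP//B3LYP-D3(BJ)/def2-SVP in the gas phase that comes to -24.6 kcal/mol. The separate molecules give a reaction energy in electronic energy between the separate, relaxed molecules of the two sides at ωB97M-V/def2-TZVP//B3LYP-D3(BJ)/def2-SVP in the gas phase that comes to -33.0 kcal/mol. The blind forecast of -26.0 kcal/mol for the reaction energy in electronic energy between the separate, relaxed molecules of the two sides at ωB97M-V/def2-TZVP//B3LYP-D3(BJ)/def2-SVP in the gas phase was 7.0 kcal/mol too high.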